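Start with what is drawn. The reactant is `C=C[C@@H:6]([O:9][CH:7]=[CH2:5])[CH:3]=[CH2:1]`. C6 is a carbon with four neighbours: the ether oxygen O9, a hydrogen, and two vinyl groups. One of those vinyl groups, C3 and C1, takes part in the reaction; the other stays on C6 as a spectator. On the far side of O9 sits the vinyl ether unit, C7 and its methylene end C5. Counting round O9, C7, C5, C1, C3, C6 gives six atoms, and these form the ring of the transition state.

The bond changes are the same on all four paths. C5-C1 forms and O9-C6 breaks. C7-O9 rises to a double bond and becomes the aldehyde carbonyl, and C6-C3 rises to a double bond that joins up with the spectator vinyl group to give a diene. C5-C7 drops to a single bond, and C3-C1 drops to a single bond as well. Written out for one path: `C=C[C@@H:6]([O:9][CH:7]=[CH2:5])[CH:3]=[CH2:1]>>C=C/[CH:6]=[CH:3]/[CH2:1][CH2:5][CH:7]=[O:9]`. The fork lies in the shape of the six-atom ring, chair or boat, and in the geometry of the new alkene at C6 and C3, which gives `C=C/C=C/CCC=O` or `C=C/C=C\CCC=O`. That makes four paths: boat E-alkene, chair Z-alkene, chair E-alkene and boat Z-alkene.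

What would one expect from the structures alone? The forecaster reasoned that the chair ring should be better than the boat, which it pictured as eclipsing the two pi systems and pushing the hydrogens on C7 and C3 toward each other. Both chairs should therefore come below both boats. The forecaster reasoned that the spectator vinyl group would be pseudo-equatorial on the way to the E-alkene and pseudo-axial on the way to the Z-alkene. It expected the axial position to cost something through contact with the methylene end C5 across the ring, but was mistaken about the partner: in a chair, an axial group on C6 meets the axial hydrogens on C7 and C1. In the boat the forecaster argued that the outward vinyl group would lead to the E-alkene and should again be the easier arrangement.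

Now each transition state in turn, with one convention up front: the bond orders are of Wiberg's kind, in the IAO basis and the charges are IAO charges, at B3LYP-D3(BJ)/def2-SVP. On the boat E-alkene path, C5-C1 has made 21% of its change in bond order at the transition state of the boat E-alkene path, while O9-C6 has made 62% of its change in bond order. On the chair Z-alkene path, C5-C1 has made 25% of its change in bond order at the transition state of the chair Z-alkene path, and O9-C6 has made 58% of its change in bond order. On the chair E-alkene path, C5-C1 has made 23% of its change in bond order at the transition state of the chair E-alkene path, and O9-C6 has made 56% of its change in bond order. On the boat Z-alkene path, C5-C1 has made 22% of its change in bond order at the transition state of the boat Z-alkene path, and O9-C6 has made 63% of its change in bond order. The charges at the two ends of the breaking bond on the chair E-alkene path come out as -0.43 e on O9 at the transition state of the chair E-alkene path and 0.02 e on C6. As for where along the way each saddle point lies, the transition state of the chair E-alkene path is early, whereas the transition state of the chair Z-alkene path is central. For the boats, the transition state of the boat E-alkene path is central and the transition state of the boat Z-alkene path is central.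

The barriers are what a chemist wants next, and they need a convention too: the level is M06-2X/def2-TZVP//B3LYP-D3(BJ)/def2-SVP in the gas phase and the energies are given in electronic energy, unless something else is named; a barrier is counted from the reactant at its lowest located minimum. On the ranking of the four, the blind forecast that the barriers would rise in the order the chair E-alkene path, the chair Z-alkene path, the boat E-alkene path and the boat Z-alkene path holds: in rising order of the barrier in electronic energy above the reactant at its lowest located minimum at M06-2X/def2-TZVP//B3LYP-D3(BJ)/def2-SVP in the gas phase: the chair E-alkene path, 30.5 kcal/mol; the chair Z-alkene path, 32.2 kcal/mol; the boat E-alkene path, 34.8 kcal/mol; the boat Z-alkene path, 36.6 kcal/mol. The calculation gives a range of 6.1 kcal/mol between the lowest and the highest value of the barrier in electronic energy above the reactant at its lowest located minimum at M06-2X/def2-TZVP//B3LYP-D3(BJ)/def2-SVP in the gas phase in the series.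

For the alkene geometry of the product, the two chairs are the pair to set side by side. By the calculation, the barrier in electronic energy above the reactant at its lowest located minimum at M06-2X/def2-TZVP//B3LYP-D3(BJ)/def2-SVP in the gas phase of the chair E-alkene path lies 1.7 kcal/mol below that of the chair Z-alkene path. On that footing, the chair E-alkene path is favoured over the chair Z-alkene path, of the paths computed. For the ring shape at a fixed alkene geometry, the calculation says that the barrier in electronic energy above the reactant at its lowest located minimum at M06-2X/def2-TZVP//B3LYP-D3(BJ)/def2-SVP in the gas phase of the chair E-alkene path lies 4.3 kcal/mol below that of the boat E-alkene path.

The product side is the remaining point, and the calculation gives, in rising order of the reaction energy in electronic energy between the separate, relaxed molecules of the two sides at M06-2X/def2-TZVP//B3LYP-D3(BJ)/def2-SVP in the gas phase: the boat E-alkene path, -20.6 kcal/mol, and the chair E-alkene path, -20.6 kcal/mol, about the same; the boat Z-alkene path, -19.3 kcal/mol, and the chair Z-alkene path, -19.3 kcal/mol, about the same. Does the reaction energy go along with the barrier here?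

Among the four paths, in three of the four pairs that differ in both, the lower barrier in electronic energy above the reactant at its lowest located minimum at M06-2X/def2-TZVP//B3LYP-D3(BJ)/def2-SVP in the gas phase goes with the lower reaction energy between the separate, relaxed molecules of the two sides, in the other one with the higher; in two further pairs the barrier differs though the reaction energy does not.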